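In `Cc1ccc(-c2cc[c:3](-[c:4]3[n:5][o:2][c:9](=O)[o:1]3)s2)cc1>>Cc1ccc(-c2cc[c:3]([N:5]=[C:4]=[O:1])s2)cc1.O=[C:9]=[O:2]`, the bond C3-N5 forms, while C3-C4, N5-O2 and C9-O1 break.

The step drawn here, read from left to right, is a loss of carbon dioxide from a dioxazolone to an isocyanate (the Lossen type).

The reactant carries a five-membered ring of two oxygens, one nitrogen and two carbons, and one of those carbons bears a carbonyl oxygen outside the ring. This ring hangs on a second ring, which contains sulfur and in turn bears a methylated benzene ring. C3 is the carbon of the sulfur ring that carries the five-membered ring.

In the product, C3 is joined to N5, and N5 to C4. C4-O1 rises to a double bond. O2-C9 rises to a double bond too, and C9 leaves with O2 and its carbonyl oxygen as carbon dioxide. Outside these atoms, the drawing shows no change.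

What does it cost to cross the saddle point of this step? And is that cost one number, or does it depend on the kind of energy quoted?

The setting, unless another is named: electronic energy, ωB97M-V/def2-TZVP//B3LYP-D3(BJ)/def2-SVP, the gas phase, with a barrier measured from the minimum at the reactant end of the path. On this footing, the step faces a barrier of 43.5 kcal/mol at ωB97M-V/def2-TZVP//B3LYP-D3(BJ)/def2-SVP in the gas phase, in electronic energy, above the minimum at the reactant end of the path.

What happens once the vibrations enter, starting from their zero-point level? The step then has a barrier of 40.5 kcal/mol at ωB97M-V/def2-TZVP//B3LYP-D3(BJ)/def2-SVP in the gas phase, in electronic energy with zero-point energy, above the minimum at the reactant end of the path.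

And the enthalpy? Its profile has a barrier of 41.2 kcal/mol at ωB97M-V/def2-TZVP//B3LYP-D3(BJ)/def2-SVP in the gas phase, in enthalpy, above the minimum at the reactant end of the path.

The next quantity is the one that enters a rate expression, the thermodynamic cost of reaching the saddle point at a fixed temperature and pressure. For this quantity the calculation reports a barrier of 38.6 kcal/mol at ωB97M-V/def2-TZVP//B3LYP-D3(BJ)/def2-SVP in the gas phase, in free energy (harmonic, 1 atm), above the minimum at the reactant end of the path.

How far does the treatment of the low modes move that figure? With the second treatment, the step has a barrier of 39.4 kcal/mol at ωB97M-V/def2-TZVP//B3LYP-D3(BJ)/def2-SVP in the gas phase, in free energy (low modes after Grimme, 1 atm), above the minimum at the reactant end of the path.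

The last choice is the standard state, which can be a pressure or a concentration. Taken as a concentration, the harmonic route gives a barrier of 38.6 kcal/mol at ωB97M-V/def2-TZVP//B3LYP-D3(BJ)/def2-SVP in the gas phase, in free energy (harmonic, 1 M), above the minimum at the reactant end of the path. The low-mode route, on that same footing, gives a barrier of 39.4 kcal/mol at ωB97M-V/def2-TZVP//B3LYP-D3(BJ)/def2-SVP in the gas phase, in free energy (low modes after Grimme, 1 M), above the minimum at the reactant end of the path.

Where does the path end? The step has a -38.3 kcal/mol reaction energy at ωB97M-V/def2-TZVP//B3LYP-D3(BJ)/def2-SVP in the gas phase, in electronic energy, between the minima at the two ends of the path. The path closes with a -43.4 kcal/mol reaction energy at B3LYP-D3(BJ)/def2-SVP in the gas phase, in electronic energy, between the minima at the two ends of the path.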